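`c1(Cl)ccc(cc1C)OCC[C@H:7](C)[C:6](=[O:1])[NH:2][c:4]1[n:3]cc(s1)C`

The moving part is the C6-N2 bond of the amide in `c1(Cl)ccc(cc1C)OCC[C@H:7](C)[C:6](=[O:1])[NH:2][c:4]1[n:3]cc(s1)C`, which joins the carbonyl carbon C6 to N2, the nitrogen that also carries H2 and the thiazole ring carbon C4. No bond forms or breaks: this is a turn about the bond from carbon to nitrogen of an N-aryl amide. C6 also bears O1 and the branched carbon C7, whose chain reaches an ether oxygen and a chlorinated aromatic ring. Before the turn C4 stands on the side of O1, and after the turn H2 does. Both geometries and energies were taken from a neural network potential named OrbMol v2.

The forecast was made blind, from the structures, the kind of step and a remark on the starting form, with no number in hand. The forecaster took the form before the turn to be the ordinary amide geometry, with the ring lying in the amide plane so that its sulfur sat near O1 in a favourable contact, and with H2 perhaps reaching the ether oxygen of the chain, which would make that form especially stable. After the turn the ring had swung toward C7, a carbon bearing a methyl group and the chain, and the forecaster reasoned that the ring must twist or accept strain while the sulfur-oxygen contact and any hydrogen bond to the ether were lost. The forecaster added this penalty to the cost that simple secondary amides pay for the same change and committed to a modest uphill step. For the barrier, the reasoning turned on how much resonance is lost: the nitrogen lone pair, already shared with the electron-poor ring, gave less to the carbonyl, which placed the barrier below that of a plain alkyl amide, and partial conjugation with the ring at the transition state lowered it further, though the extra stabilization before the turn pushed the other way. Last, with double-bond character gone at the transition state, the forecaster had the C6-N2 axis stretching well beyond its length before the turn.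

Barriers count from the first minimum, in gas-phase electronic energy. The calculation found a 21.5 kcal/mol barrier. The barrier belongs to one initial conformer. On the barrier the forecaster said 15.0 kcal/mol, which is 6.5 kcal/mol too low. The step ends 11.5 kcal/mol above its start, which leaves a barrier of 10.0 kcal/mol for the way back. The guess for the end minus the start, 5.0 kcal/mol, proved 6.5 kcal/mol too low. OrbMol v2 approximates ωB97M-V in def2-TZVPD.

Before the turn the torsion angle O1-C6-N2-H2 is about 175°, at the transition state 74°, after the turn about 5°. The torsion angle O1-C6-N2-C4 reads -61° in the transition structure, against about 10° before the turn and about -160° after the turn. At the transition state C4 and H2 straddle the carbonyl plane and lean toward O1. C6-N2 goes from 1.36 Å through 1.46 Å in the transition structure to 1.39 Å. The guess for the axis at the saddle point, 1.44 Å, came out 0.02 Å too short. Before the turn C6-O1 is 1.22 Å, at the transition state 1.20 Å, after the turn 1.21 Å. At the saddle point the sum of the three bond angles at N2 comes to about 345°; it is 358° before the turn and 359° after the turn. Only one of the two ways over the top was calculated. A turn about C4-N2 comes with the motion, and the tilt about C4-N2, counted from flat, is about 10° before the turn, about 35° at the saddle and about 25° after the turn. The group joined through C6-C7 turns as well.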